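I read the drawing: `Clc1ccccc1[C@H:2]([CH:8]=[CH2:7])[O:9][C:5](C(Cl)(Cl)Cl)=[NH:3]>>Clc1ccccc1/[CH:2]=[CH:8]/[CH2:7][NH:3][C:5](C(Cl)(Cl)Cl)=[O:9]`.

I look at C2. It carries a hydrogen, a benzene ring with a chlorine on the ring carbon next to the point of attachment, the oxygen O9 and the vinyl carbon C8. C8 is double-bonded to C7, and C7 is a terminal methylene with two hydrogens and no other group. O9 links C2 to C5. C5 carries the trichloromethyl group and a double bond to N3. N3 carries one hydrogen and is bonded to nothing else besides C5. The chain runs N3, C5, O9, C2, C8, C7, with N3 and C7 at its two ends.

On the right of the arrow, N3 is bonded to C7 and still carries its hydrogen. C5 still carries the trichloromethyl group, and O9 is bonded to C5 alone. C2 keeps the ring and C8.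

I can now name the changes. N3-C7 forms. O9-C2 breaks. C5-O9 rises to a double bond, and N3-C5 drops to a single bond. C2-C8 rises to a double bond, drawn trans, and C8-C7 drops to a single bond.

The step drawn here, read from left to right, is a [3,3]-sigmatropic rearrangement of an allylic imidate to an amide (the Overman type).

Three things stay open for me: the place of the transition state, its height, and the sequence of the two drawn bond changes. I fix my terms now. By bond order is meant the Wiberg bond order in the IAO basis. The level is B3LYP-D3(BJ)/def2-SVP in the gas phase and the energies are given in electronic energy, unless something else is named; a barrier is counted from the minimum at the reactant end of the path.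

I take O9-C2 and N3-C7 as my two gauges. At 24% of the stretch of the path in which the bonds change the electronic energy at B3LYP-D3(BJ)/def2-SVP in the gas phase is 22.9 kcal/mol above the minimum at the reactant end of the path, with N3-C7 at 2.53 Å (bond order 0.10), O9-C2 at 1.85 Å (0.51).

Where does the transition state for the move of N3 onto C7 lie? The transition state lies at 38% of the stretch of the path in which the bonds change. There N3, C5, O9, C2, C8 and C7 form a ring of six atoms, a chair.

How high does that ring through N3 and C7 stand? The calculation finds a barrier of 24.3 kcal/mol in electronic energy above the minimum at the reactant end of the path at B3LYP-D3(BJ)/def2-SVP in the gas phase. Beside it stands a barrier of 32.1 kcal/mol in electronic energy above the minimum at the reactant end of the path at ωB97M-V/def2-TZVP//B3LYP-D3(BJ)/def2-SVP in the gas phase.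

Do N3-C7 and O9-C2 change together, or one after the other? Along the path N3-C7 lags behind O9-C2. Where does each of the two pass the middle of its change? O9-C2 reaches half of its change at 30% of the stretch of the path in which the bonds change, and N3-C7 reaches half of its change at 62% of that stretch. Along the path the bonds change in one stage.

Now I read N3-C7 and O9-C2 again. At 52% of the stretch of the path in which the bonds change the electronic energy at B3LYP-D3(BJ)/def2-SVP in the gas phase is 22.8 kcal/mol above the minimum at the reactant end of the path, with N3-C7 at 2.22 Å (bond order 0.36), O9-C2 at 2.15 Å (0.20). At 52% of that stretch the path is not yet at its end: the energy there lies 48.0 kcal/mol above the minimum at the product end of the path. The whole step has a reaction energy in electronic energy between the minima at the two ends of the path at B3LYP-D3(BJ)/def2-SVP in the gas phase that comes to -25.2 kcal/mol.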